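Both reactions share one reacting core, written for the tert-butyl member in the reaction `CC(C)(C)[N+:1]([B-:4](Cl)(Cl)[CH2:5][CH:9]=[CH2:7])=[CH2:3]>>CC(C)(C)[N:1]([B:4](Cl)Cl)[CH2:3][CH2:7][CH:9]=[CH2:5]`. B4 carries two chlorines and is bonded to N1 and to C5, C5 is joined to C9, C9 is double-bonded to C7, and N1 is double-bonded to the methylene carbon C3. As drawn, N1 carries a positive and B4 a negative formal charge in the reactant, and both are neutral in the product. In the one step, C7-C3 forms and C5-B4 breaks, while C7-C9 drops to a single bond, C9-C5 rises to a double bond and N1-C3 drops to a single bond. The reacting atoms N1, C3, C7, C9, C5 and B4 make up a ring of six atoms.

What is changed is the group on N1: tert-butyl in `[CH2:7]=[CH:9][CH2:5][B-:4](Cl)(Cl)[N+:1](=[CH2:3])C(C)(C)C`, dimethoxymethyl in `[CH2:7]=[CH:9][CH2:5][B-:4](Cl)(Cl)[N+:1](=[CH2:3])C(OC)OC`. N1 itself neither gains nor loses a bond in the step, but it stands next to both C3, which gains one, and B4, which loses one. How far does this one change move the barrier? And what happens to each of the two bonds at the transition state?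

For the energies, the level is ωB97M-V/def2-TZVP//B3LYP-D3(BJ)/def2-SVP in the gas phase, the energies are given in electronic energy and a barrier is counted from the reactant at its lowest located minimum, unless something else is named. In the calculation, from the tert-butyl member to the dimethoxymethyl member the barrier in electronic energy above the reactant at its lowest located minimum at ωB97M-V/def2-TZVP//B3LYP-D3(BJ)/def2-SVP in the gas phase goes down by 5.5 kcal/mol, from 21.1 kcal/mol to 15.6 kcal/mol.

At each transition state the six reacting atoms lie roughly as in the boat form of cyclohexane. For the bonds, by bond order is meant the Wiberg bond order in the IAO basis, at B3LYP-D3(BJ)/def2-SVP. C3 is bonded to N1, and its new bond to C7 is the next thing to ask about. For C7-C3, the share of its change in bond order that C7-C3 has made at the transition state of the tert-butyl member, 49%, and that at the transition state of the dimethoxymethyl member, 49%, are about the same. B4 is bonded to N1 as well. How far has its bond to C5 come apart? For the breaking bond, the share of its change in bond order that C5-B4 has made at the transition state of the tert-butyl member, 42%, is larger than that at the transition state of the dimethoxymethyl member, 30%. Within a single transition state the two bonds can also be set against each other: C7-C3 is further along than C5-B4 at the transition state of the dimethoxymethyl member. Over the pair of bonds, the mean share of their change in bond order that the two forming and breaking bonds have made at the transition state of the dimethoxymethyl member, 40%, is smaller than that at the transition state of the tert-butyl member, 46%.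

How evenly do the bonds change? Here the synchronicity at the transition state of the dimethoxymethyl member, 0.76, is smaller than that at the transition state of the tert-butyl member, 0.92. And where on the path does each saddle point stand? The calculation places them as follows in turn: the transition state of the tert-butyl member is central, and the transition state of the dimethoxymethyl member is early.

Where does the step end? In the computed energies, the reaction energy in electronic energy between the reactant and the product, each at its lowest located minimum at ωB97M-V/def2-TZVP//B3LYP-D3(BJ)/def2-SVP in the gas phase for the dimethoxymethyl member, -22.9 kcal/mol, is lower than that for the tert-butyl member, -18.3 kcal/mol.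

Does the share of change in C5-B4 go along with the barrier here?

In this pair the lower barrier in electronic energy above the reactant at its lowest located minimum at ωB97M-V/def2-TZVP//B3LYP-D3(BJ)/def2-SVP in the gas phase goes with the smaller share of its change in bond order that C5-B4 has made at the transition state.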